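Take a look at the step as drawn: `Fc1cc(F)cc(-[n:3]2[n:7][n:1][c:4](-c3ccccc3)[n:9]2)c1>>Fc1cc(F)cc([N-:3][N+:9]#[C:4]c2ccccc2)c1.[N:7]#[N:1]`. What sits on the reacting atoms? N3 carries a phenyl ring with two fluorine atoms, each meta to N3, and C4 carries an unsubstituted phenyl ring. The ring between them has five members, four nitrogens and one carbon. Which bonds must break? C4-N1 breaks and N3-N7 breaks in the same step. N7 and N1 leave as a molecule of their own, and N3, N9 and C4 stay in a chain that still carries both aryl groups, with a formal negative charge on N3 and a formal positive charge on N9. On the right, C4-N9 is drawn as a triple bond, and N7-N1 is the triple bond of the small molecule.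

As drawn, from left to right, this step is a loss of dinitrogen from a 2,5-disubstituted tetrazole to a nitrile imine.

The saddle point and the minima on both sides were optimised at B3LYP-D3(BJ)/def2-SVP; every other level here is a single point on those geometries. How high is the barrier at that level? And what does each of the others give for this same saddle point?

Barriers are counted from the reactant at its lowest located minimum; unless something else is named they are given in electronic energy, in the gas phase, at B3LYP-D3(BJ)/def2-SVP. Start with the geometry's own level, where the step carries a barrier in electronic energy above the reactant at its lowest located minimum at B3LYP-D3(BJ)/def2-SVP in the gas phase that comes to 37.1 kcal/mol. The first single point brings a barrier in electronic energy above the reactant at its lowest located minimum at B3LYP/6-31G(d)//B3LYP-D3(BJ)/def2-SVP in the gas phase that comes to 36.6 kcal/mol. The next one brings a barrier in electronic energy above the reactant at its lowest located minimum at B3LYP-D3(BJ)/def2-TZVP//B3LYP-D3(BJ)/def2-SVP in the gas phase that comes to 33.4 kcal/mol. Then comes a barrier in electronic energy above the reactant at its lowest located minimum at M06-2X/6-311+G(d,p)//B3LYP-D3(BJ)/def2-SVP in the gas phase that comes to 42.9 kcal/mol. The remaining level gives a barrier in electronic energy above the reactant at its lowest located minimum at ωB97X-D/def2-TZVP//B3LYP-D3(BJ)/def2-SVP in the gas phase that comes to 45.1 kcal/mol.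

Now the reaction energies, in the same order of levels. The step comes with a 19.2 kcal/mol reaction energy in electronic energy between the separate, relaxed molecules of the two sides at B3LYP-D3(BJ)/def2-SVP in the gas phase. Next comes a 16.6 kcal/mol reaction energy in electronic energy between the separate, relaxed molecules of the two sides at B3LYP/6-31G(d)//B3LYP-D3(BJ)/def2-SVP in the gas phase. Then you have an 11.8 kcal/mol reaction energy in electronic energy between the separate, relaxed molecules of the two sides at B3LYP-D3(BJ)/def2-TZVP//B3LYP-D3(BJ)/def2-SVP in the gas phase. After that comes a 16.3 kcal/mol reaction energy in electronic energy between the separate, relaxed molecules of the two sides at M06-2X/6-311+G(d,p)//B3LYP-D3(BJ)/def2-SVP in the gas phase, and the series closes with a 19.2 kcal/mol reaction energy in electronic energy between the separate, relaxed molecules of the two sides at ωB97X-D/def2-TZVP//B3LYP-D3(BJ)/def2-SVP in the gas phase.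

And how far does each barrier lie from the one at the geometry's own level? Take the levels in the same order again. Going from B3LYP-D3(BJ)/def2-SVP to B3LYP/6-31G(d)//B3LYP-D3(BJ)/def2-SVP, in electronic energy in the gas phase, moves the barrier, counted from the reactant at its lowest located minimum, by 0.5 kcal/mol, which counts as about the same. Next, going from B3LYP-D3(BJ)/def2-SVP to B3LYP-D3(BJ)/def2-TZVP//B3LYP-D3(BJ)/def2-SVP, in electronic energy in the gas phase, lowers the barrier, counted from the reactant at its lowest located minimum, by 3.7 kcal/mol. Then, going from B3LYP-D3(BJ)/def2-SVP to M06-2X/6-311+G(d,p)//B3LYP-D3(BJ)/def2-SVP, in electronic energy in the gas phase, raises the barrier, counted from the reactant at its lowest located minimum, by 5.8 kcal/mol. And finally, going from B3LYP-D3(BJ)/def2-SVP to ωB97X-D/def2-TZVP//B3LYP-D3(BJ)/def2-SVP, in electronic energy in the gas phase, raises the barrier, counted from the reactant at its lowest located minimum, by 8.1 kcal/mol.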